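`C[C:13]1=[CH:2][CH2:3][CH2:1][CH:4]=[C:6]1c1ccco1.[CH:5]#[CH:8]`

Two bonds to make, H3-C5 and H1-C8, and two to break, H3-C3 and C1-H1: that is the job in `C[C:13]1=[CH:2][CH2:3][CH2:1][CH:4]=[C:6]1c1ccco1.[CH:5]#[CH:8]>>C[c:13]1[cH:2][cH:3][cH:1][cH:4][c:6]1-c1ccco1.[CH2:5]=[CH2:8]`.

The step drawn here, read from left to right, is a transfer of two hydrogens from a cyclohexadiene to an alkyne, drawn as one step.

Partner A is `C[C:13]1=[CH:2][CH2:3][CH2:1][CH:4]=[C:6]1c1ccco1`, which bears C1, C2, C3, C4, C6, H1, H3 and C13, and partner B is `[CH:5]#[CH:8]`, which bears C5 and C8.

Read the ring of partner A the way you read any substrate on the bench: six atoms, two carbon-carbon double bonds and two neighbouring saturated carbons. Those neighbours are C3 and C1, and each hands over one hydrogen, H3 from C3 and H1 from C1. H3 goes to C5 and H1 goes to C8, the two ends of the triple bond, and partner B ends up as ethylene. The methyl group stands on C13 and the furan ring on C6, so neither sits on a carbon that gives up a hydrogen. C2 stands between C13 and C3, and C4 stands between C6 and C1. Once both hydrogens have gone, partner A has become a benzene ring.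

Do both hydrogens travel in a single passage, or does one go while the other waits? How far has each bond come at the top of the pass? Which partner gives up electrons on the way, and what does it cost to bend each one into shape?

The path runs in one stage. Taking the pair on each side, along the path H1-C8 and H3-C5 change together, and along the path C1-H1 and H3-C3 change together. The departing hydrogens start from H3-C3 measuring 1.11 Å at the reactant end of the path and C1-H1 measuring 1.10 Å. The top of the pass has 1.52 Å for H3-C5 and 1.50 Å for H1-C8 and 1.25 Å for H3-C3 and 1.26 Å for C1-H1 at the transition state.

To say how far that is, a scale is needed: by bond order is meant the Wiberg bond order in the IAO basis, by charge the IAO charge, at B3LYP-D3(BJ)/def2-SVP. On that scale, on average the four forming and breaking bonds stand at 34% of their change in bond order at the transition state, and this is an early transition state. The ring has its own bookkeeping, and here the calculation has a C3-C1 bond order of 1.11 at the transition state and a C13-C2 bond order of 1.70.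

Electrons next: partner A has given up 0.11 e of charge at the transition state, and partner B has taken up 0.11 e of charge at the transition state.

Now the price of getting there. What follows is free energy (harmonic, 1 atm) at ωB97X-D/def2-TZVP on geometries from B3LYP-D3(BJ)/def2-SVP in the gas phase, with each barrier counted from the complex of the two partners, wherever nothing else is named. On the cost of bending, the electronic distortion energy of partner B at B3LYP-D3(BJ)/def2-SVP in the gas phase, 13.8 kcal/mol, is smaller than that of partner A, 24.1 kcal/mol. Once bent, the partners meet with an electronic interaction energy of -14.3 kcal/mol between the two distorted partners at the transition state at B3LYP-D3(BJ)/def2-SVP in the gas phase.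

How high is the pass, counted from the complex the two partners form? The calculation gives a 34.4 kcal/mol barrier at ωB97X-D/def2-TZVP//B3LYP-D3(BJ)/def2-SVP in the gas phase, in free energy (harmonic, 1 atm), above the complex of the two partners.

And where does the step end? It closes with a reaction energy of -50.7 kcal/mol at ωB97X-D/def2-TZVP//B3LYP-D3(BJ)/def2-SVP in the gas phase, in free energy (harmonic, 1 atm), between the minima at the two ends of the path.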